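`O[C@H:6]1[CH2:2][C@H:7]2C[C@H:8]21`

Bonds C6-C2, C7-C8, C6-C8 and C2-C7 are the ones to watch in `O[C@H:6]1[CH2:2][C@H:7]2C[C@H:8]21>>O/[CH:6]=[CH:8]/C[CH:7]=[CH2:2]`. In this step two carbon-carbon bonds break and two carbon-carbon single bonds become double bonds; the steps of its class, steps that start from one molecule, taken from two public data sets and computed anew, all share this pattern of bonds between the same elements. For the class it counts which bonds change and which of them share an atom, nothing else in the molecule; no member has more than 10 non-hydrogen atoms.

The starting material is a saturated bicyclic alcohol with five ring carbons. C6, C2, C7 and C8 make up its four-membered ring, and C7-C8 is also an edge of a three-membered ring, closed by the one unlabelled methylene carbon. The shared bond C7-C8 breaks, and C6-C2, on the opposite side of the four-membered ring, breaks as well. C6 carries the hydroxyl group and one hydrogen, and it is bonded to C2 and C8. C2 is a methylene carbon between C6 and C7. C7 and C8 each carry one hydrogen and are both bonded to the unlabelled methylene. C6, C7 and C8 are stereocentres as drawn. C6-C8 rises to a double bond, and C2-C7 rises to a double bond. The product is an open chain with an enol at one end and a terminal vinyl group at the other: C6 bears the hydroxyl group on a trans double bond to C8, and C2 is the methylene end of the double bond to C7. At the saddle point the reacting atoms C6, C2, C7 and C8 form a ring of four atoms.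

On geometries from B3LYP-D3(BJ)/def2-SVP throughout: electronic energies in the gas phase, with barriers from the minimum at the reactant end of the path. Between B3LYP/def2-SVP and B3LYP-D3(BJ)/def2-SVP this step's barrier moves by -0.4 kcal/mol: from 46.4 kcal/mol to 46.0 kcal/mol. That move has a median of -0.5 kcal/mol in its class (67 steps computed alike) and runs from -1.0 kcal/mol to -0.1 kcal/mol in eight of ten: this step lies inside that span. A small median move, -0.5 kcal/mol: the allowance is what to mind; take the barrier at B3LYP/def2-SVP of a next step computed alike and add the median of its class; the barrier at B3LYP-D3(BJ)/def2-SVP should lie within 0.5 kcal/mol of that: the sum lay that near in eight of ten or more of the steps counted. On this step itself the barrier at B3LYP/def2-SVP lies 0.4 kcal/mol from the one at B3LYP-D3(BJ)/def2-SVP; the median added brings it to 45.9 kcal/mol, 0.1 kcal/mol away: within the allowance. This step is itself among the 67 steps counted.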